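Which bonds have to be made and broken in `CC(C)/[CH:2]=[CH:4]/COC/[CH:5]=[CH:1]/[CH:9]=[CH2:8]>>CC(C)[C@@H:2]1[CH2:8][CH:9]=[CH:1][C@@H:5]2COC[C@H:4]21`? Two bonds form, C8-C2 and C5-C4, and none breaks. Four others change order: C9-C1 rises to a double bond, and C8-C9, C1-C5 and C2-C4 each drop to a single bond. Every atom of the reactant stays in the product, so the two structures are isomers.

Which atoms carry these bonds in the reactant? C5, C1, C9 and C8 make up a diene, with C8 as its terminal methylene group. C2 and C4 make up the other unit, a lone double bond, and C2 bears the isopropyl group. C4 and C5 each carry a methylene group, and these two methylene groups are joined through one oxygen atom. One chain therefore links both units.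

How do the two units meet? The chain hangs on C4 and C5, and these are the two atoms joined in C5-C4. C2, with its isopropyl group, joins the terminal C8 in C8-C2.

Which rings does the product contain? C5-C4 closes a five-membered ring of C5, C4, the two methylene groups and the oxygen atom. The two new bonds also close a six-membered carbon ring of C2, C8, C9, C1, C5 and C4. The two rings share C5-C4, and C9-C1 is the one double bond in the product.

What does each reacting carbon end up bound to? C8 becomes a ring methylene group bound to C9 and C2. C2 ends with bonds to C4, C8, the isopropyl group and one hydrogen atom. C4 and C5 are each bound to one another, to a methylene group of the chain and to one hydrogen atom, and each has one further ring neighbour, C2 for C4 and C1 for C5.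

Which stereocentres appear? C2, C4 and C5 are drawn as stereocentres in the product, and none of them is one in the reactant. The calculation locates a trans transition state for this step.

No structure was relaxed in a solvent: each number there rests on single points at the gas-phase geometries and is set against the gas phase; energies are electronic, at B3LYP-D3(BJ)/def2-SVP, the barrier counted from the minimum at the reactant end of the path; 0.5 kcal/mol or less counts as about the same.

The calculation gives this step a barrier of 20.6 kcal/mol in the gas phase.

Acetonitrile raises the barrier by 0.3 kcal/mol in the conductor-like model and raises it by 0.4 kcal/mol in SMD: both count as about the same as in the gas phase.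

Toluene raises the barrier by 0.2 kcal/mol in the conductor-like model and raises it by 0.4 kcal/mol in SMD: both count as about the same as in the gas phase.

Between the two solvents in the conductor-like model the barrier differs by 0.1 kcal/mol, which counts as about the same.

The charges are IAO charges.

The labelled atoms are, as drawn, the six carbons C1, C2, C4, C5, C8 and C9: C8-C2 and C5-C4 form, C9-C1 rises to a double bond, and C8-C9, C1-C5 and C2-C4 each drop to a single bond.

The labelled atoms bear about as much charge, whatever its sign, at the transition state as at the reactant end of the path.

Take 100 steps computed alike whose labelled atoms bear about as much charge, signs aside, at the transition state: acetonitrile in the conductor-like model lowers the barrier in 51 of them, leaves it about the same in 33 and raises it in 16; this step is among the 33 with about the same barrier; in SMD acetonitrile leaves this step's barrier about the same.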